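The first reaction, `C[C:2]1=[CH:8][CH:9]=[CH:1]C1.FC[CH:4]=[O:5]>>C[C@@:2]12C[C@@H:1]([CH:9]=[CH:8]1)[C@H:4](CF)[O:5]2`, joins a cyclopentadiene to an aldehyde. The ring carries a methyl group on C2, one end of the diene that runs through C8 and C9 to C1, and a methylene unit closes the five-membered ring between C1 and C2. The aldehyde carbon C4 bears a fluoromethyl group, and O5 is its carbonyl oxygen. In the second reaction, `c1ccc([C:2]2=[CH:8][CH:9]=[CH:1]C2)cc1.FC[CH:4]=[O:5]>>FC[C@H:4]1[C@H:1]2C[C@:2](c3ccccc3)([CH:8]=[CH:9]2)[O:5]1`, a phenyl group stands on C2 in place of the methyl group, and everything else is the same. The new bonds are C1-C4 and C2-O5, while C4-O5 drops to a single bond. C2-C8 and C1-C9 drop to single bonds, and C9-C8 rises to a double bond. The reacting atoms form a ring of six atoms, exo in both members. The varied group thus sits directly on a reacting atom, C2, which gains the bond to O5.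

The forecaster reasoned that C1-C4 would run ahead of C2-O5. It reasoned that this would leave positive charge on C2. The forecaster thought a methyl group would help that charge a little. A phenyl group should spread that charge to a greater degree. The forecaster expected a partial loss of conjugation at C2. It judged that the gain would outweigh this loss. The forecaster concluded that the phenyl member would have the lower barrier, and it guessed a size for the gap. Here the level is ωB97M-V/def2-TZVP//B3LYP-D3(BJ)/def2-SVP in the gas phase, energies are told in electronic energy and a barrier is measured from the separated molecules, save where something else is named. The blind forecast that the phenyl member would have the lower barrier does not hold: the barrier in electronic energy above the separated molecules at ωB97M-V/def2-TZVP//B3LYP-D3(BJ)/def2-SVP in the gas phase for the phenyl member, 16.0 kcal/mol, is higher than that for the methyl member, 14.7 kcal/mol. As for the size of the gap, the blind forecast of 2.0 kcal/mol for the gap by which the phenyl member would lie below the other, both barriers taken in electronic energy above the separated molecules at ωB97M-V/def2-TZVP//B3LYP-D3(BJ)/def2-SVP in the gas phase, came out 3.3 kcal/mol too large. The barrier in electronic energy above the separated molecules at ωB97M-V/def2-TZVP//B3LYP-D3(BJ)/def2-SVP in the gas phase of the phenyl member lies 1.3 kcal/mol above that of the methyl member.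

The transition states of the two members come next, beginning at the atom that carries the varied group. The bond formed there is C2-O5. The methyl member has a C2-O5 distance of 2.18 Å at the transition state of the methyl member, and the phenyl member has a C2-O5 distance of 2.21 Å at the transition state of the phenyl member. The other new bond lies at the opposite end of the diene, on C1. C1-C4 at the transition state of the methyl member, 1.93 Å, is longer than that bond at the transition state of the phenyl member, 1.89 Å. The progress of each bond is told in bond orders. Bond orders are Wiberg bond orders in the IAO basis, at B3LYP-D3(BJ)/def2-SVP. At the transition state of the methyl member, C2-O5 is less advanced than C1-C4, and C1-C4 is further along than C2-O5 at the transition state of the phenyl member. Taking the two new bonds as a pair, the mean share of their change in bond order that the two forming bonds have made at the transition state of the methyl member, 42%, and that at the transition state of the phenyl member, 43%, are about the same. The evenness of their progress is the next question. The synchronicity at the transition state of the methyl member, 0.71, is larger than that at the transition state of the phenyl member, 0.65. For the place of the saddle point along the path, the transition state is central in both members. The step ends in the bridged ether `C[C@]12C=C[C@H](C1)[C@H](CF)O2` for the methyl member and `FC[C@@H]1O[C@@]2(c3ccccc3)C=C[C@@H]1C2` for the phenyl member. The reaction energy in electronic energy between the separate, relaxed molecules of the two sides at ωB97M-V/def2-TZVP//B3LYP-D3(BJ)/def2-SVP in the gas phase for the methyl member, -16.5 kcal/mol, is lower than that for the phenyl member, -14.1 kcal/mol. Returning to the barriers, the barrier in electronic energy above the separated molecules at B3LYP-D3(BJ)/def2-SVP in the gas phase for the phenyl member, 12.5 kcal/mol, is higher than that for the methyl member, 10.7 kcal/mol.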